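What can be read off the drawing before any number is asked for? The reactant `C[CH:1]1O[C:5]1(C)[NH:3][CH:4]=O` is a three-membered ring of C1, C5 and an oxygen atom. C1 carries a methyl group and a hydrogen. C5 carries a methyl group and the nitrogen N3, and N3 in turn bears a hydrogen and the formyl carbon C4. The product `[H]/[N:3]=[C:5](/C)O[CH:1](C)[CH:4]=O` keeps the ring oxygen bonded to both C1 and C5, and the formyl group now sits on C1.

Which bonds have to change? C5-C1 breaks. N3-C4 breaks. C1-C4 forms. C5-N3 rises to a double bond. The four reacting atoms C1, C5, N3 and C4 make up a ring of four at the saddle point.

What would one say from the structures alone? The forecaster pictured a four-centre shift and expected such a shift to be costly. It reasoned that opening the small ring would give energy back, and that lone pairs on the neighbouring nitrogen and oxygen should steady positive character at C5. It thought that the ring oxygen and the nearby carbonyl group could take up negative character at C1. The forecaster argued that the amide character of N3-C4 should make that bond reluctant to break. For the geometry the forecaster expected the ring bond C5-C1 to be further along than C1-C4, and it guessed the same distance for both. It reasoned that a forming bond at such a distance would be only weakly made, since bond order should fall off steeply with distance.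

How long are the three bonds at the saddle point? The calculation gives lengths of 2.06 Å for C1-C4 and 1.87 Å for C5-C1 and 1.75 Å for N3-C4 at the transition state. On the forming bond: the forecast of 2.05 Å for C1-C4 came out 0.01 Å too short, which counts as a hit. On the ring bond: the forecast of 2.05 Å for C5-C1 came out 0.18 Å too long.

Lengths of different kinds of bond say little side by side, and a common scale is needed. A word on that scale: the charges are IAO charges and the bond orders are of Wiberg's kind, in the IAO basis, at B3LYP-D3(BJ)/def2-SVP on the data set's geometries. On how far each has come: C1-C4 stands at 42% of its change in bond order at the transition state, and C5-C1 stands at 67% of its change in bond order. On these two bonds: the blind forecast that C5-C1 would be further along than C1-C4 at the transition state holds: C5-C1 is further along than C1-C4 at the transition state. For the amide bond the calculation finds that N3-C4 stands at 55% of its change in bond order at the transition state. Does the nitrogen close up on C5 in the same picture? The calculation gives C5-N3 with a bond order of 1.23. Where does the saddle point stand between the two sides? The calculation finds that on average the three forming and breaking bonds stand at 55% of their change in bond order, and the transition state is central.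

Is there charge on the atoms where the forecaster looked for it? The calculation puts 0.45 e on C5 at the transition state and -0.02 e on C1.

Only now the energies, and what has to be known is their convention: energies are given in electronic energy at B3LYP-D3/TZVP in the gas phase, unless something else is named, and a barrier is counted from the reactant as the data set optimised it on its own. The RGD1 data set gives the energies, at B3LYP-D3/TZVP; ours, on the set's geometries, are the bond orders and charges, at B3LYP-D3(BJ)/def2-SVP; the set assigned the saddle point to this reaction with a trained classifier, and it reports no path followed from it at a DFT level.

How high is the climb? The calculation gives a 75.5 kcal/mol barrier in electronic energy at B3LYP-D3/TZVP in the gas phase (above the reactant as the data set optimised it on its own). On that height: the blind forecast of 41.0 kcal/mol for the barrier in electronic energy at B3LYP-D3/TZVP in the gas phase (above the reactant as the data set optimised it on its own) came out 34.5 kcal/mol too low. How do the two sides compare? The calculation gives a -4.5 kcal/mol reaction energy in electronic energy at B3LYP-D3/TZVP in the gas phase (between the molecules of the two sides, each as the data set optimised it on its own). For the way back the calculation gives a reverse barrier of 80.0 kcal/mol in electronic energy at B3LYP-D3/TZVP in the gas phase (above the product as the data set optimised it on its own).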